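Both reactions start from the same ring, `[CH2:4]=[N+:7]1CCC(=O)[N-:8]1`, and the one change lies in the alkyne: `C#CC(F)(F)F` carries the trifluoromethyl group, `C#CSC` the methylthio group. In the ring, N7 bears the formal plus charge and a double bond to the methylene carbon C4, while N8 bears the formal minus charge and is bonded to the carbonyl carbon. The reaction as drawn for the trifluoromethyl member is `O=C1CC[N+:7](=[CH2:4])[N-:8]1.FC(F)(F)[C:6]#[CH:1]>>O=C1CC[N:7]2[CH2:4][C:6](C(F)(F)F)=[CH:1][N:8]12`, and the methylthio member joins the same atoms. Two new bonds form, C4-C6 and N8-C1. C4-N7 drops to a single bond. C6-C1 is drawn as a triple bond on the left and a double bond on the right. The varied group sits directly on C6, an atom that gains a bond, and C1 carries a hydrogen.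

The forecaster reasoned that this ring would react chiefly through its own filled orbital, and that it would prefer an alkyne with a low-lying empty orbital. It expected the trifluoromethyl group to pull electron density from the triple bond and to make C1 the natural site for attack by N8. The forecaster reasoned that sulfur would push its lone pair into the triple bond and place negative character on C1. That would make the joining of N8 to C1 a mismatched pairing. The forecaster concluded that the trifluoromethyl member would have the lower barrier, and it also guessed the size of the gap.

What follows is electronic energy at ωB97M-V/def2-TZVP on geometries from B3LYP-D3(BJ)/def2-SVP in the gas phase, with each barrier counted from the separated molecules, wherever nothing else is named. Turning to the order of the two members, the blind forecast that the trifluoromethyl member would have the lower barrier holds: the barrier in electronic energy above the separated molecules at ωB97M-V/def2-TZVP//B3LYP-D3(BJ)/def2-SVP in the gas phase for the trifluoromethyl member, 3.7 kcal/mol, is lower than that for the methylthio member, 6.9 kcal/mol. The blind forecast of 5.0 kcal/mol for the gap by which the trifluoromethyl member would lie below the other, both barriers taken in electronic energy above the separated molecules at ωB97M-V/def2-TZVP//B3LYP-D3(BJ)/def2-SVP in the gas phase, came out 1.8 kcal/mol too large, which counts as a hit. With the group swapped on C6, the barrier in electronic energy above the separated molecules at ωB97M-V/def2-TZVP//B3LYP-D3(BJ)/def2-SVP in the gas phase of the methylthio member lies 3.2 kcal/mol above that of the trifluoromethyl member.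

Now the transition states, with C4-C6 at the carbon that carries the group, and then N8-C1 at the other alkyne carbon. Bond orders are Wiberg bond orders in the IAO basis, at B3LYP-D3(BJ)/def2-SVP. Set side by side, the two members are about the same in the C4-C6 distance, the N8-C1 distance, the share of its change in bond order that C4-C6 has made and the share of its change in bond order that N8-C1 has made, all at the transition state. Within each member, C4-C6 and N8-C1 are about equally far along at the transition state of the trifluoromethyl member. At the transition state of the methylthio member, C4-C6 and N8-C1 are about equally far along. Along the path as a whole, the transition state is early in both members.

At the product end of the step, the reaction energy in electronic energy between the separate, relaxed molecules of the two sides at ωB97M-V/def2-TZVP//B3LYP-D3(BJ)/def2-SVP in the gas phase for the methylthio member, -59.5 kcal/mol, is higher than that for the trifluoromethyl member, -66.4 kcal/mol. For a second look at the two barriers, the barrier in electronic energy above the separated molecules at B3LYP-D3(BJ)/def2-SVP in the gas phase for the methylthio member, 3.0 kcal/mol, is higher than that for the trifluoromethyl member, -0.4 kcal/mol.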